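`C/[N:8]=[N+:6](\C)[N-:5]C1CC1.FC(F)[C:4]#[CH:2]>>C[N:8]1[N:6](C)[N:5](C2CC2)[C:4](C(F)F)=[CH:2]1`

`C/[N:8]=[N+:6](\C)[N-:5]C(=O)C(F)(F)F.FC(F)[C:4]#[CH:2]>>C[N:8]1[N:6](C)[N:5](C(=O)C(F)(F)F)[C:4](C(F)F)=[CH:2]1`

The two reactions shown share their class: either one, taken from left to right as drawn, is a 1,3-dipolar cycloaddition of an azimine to an alkyne.

The single change between the two structures is the group on N5: a cyclopropyl group in the cyclopropyl member, a trifluoroacetyl group in the trifluoroacetyl member. In both members the left-hand side holds two separate molecules. One is the azimine, an open chain of three nitrogen atoms in which N8 is double-bonded to N6, N6 bears a formal positive charge and N5 a formal negative charge; N8 and N6 each carry a methyl group. The other is the alkyne, with a triple bond between C4 and C2, a difluoromethyl group on C4 and a hydrogen on C2. The right-hand side holds one molecule, a five-membered ring of N8, N6, N5, C4 and C2, in which the formal charges are gone. Two bonds form, N8-C2 and N5-C4. N8-N6 drops to a single bond, C2-C4 drops to a double bond, and no atom leaves either molecule. The changed group stands directly on N5, an atom whose bonds change: on the left-hand side at the negatively charged end of the chain, on the right-hand side on the ring atom that holds the new bond N5-C4.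

Reactants and products keep their gas-phase structures, and the solvent model is applied to these in a single-point calculation; the reaction energies compared are electronic ones, from the single level B3LYP-D3(BJ)/def2-SVP; both reaction energies are defined alike: the difference between the separate, relaxed molecules of the two sides, with the left-hand side subtracted; which member has the lower, that is the more negative, reaction energy is said only for differences above 1.0 kcal/mol.

In the gas phase the cyclopropyl member shows a reaction energy of -61.6 kcal/mol, the trifluoroacetyl member one of -69.6 kcal/mol, so that the trifluoroacetyl member lies 8.0 kcal/mol lower.

The cyclopropyl member's reaction energy in a conductor-like polarizable continuum model of toluene amounts to -58.6 kcal/mol, the trifluoroacetyl member's to -64.3 kcal/mol: the trifluoroacetyl member is lower in reaction energy by 5.7 kcal/mol.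

The trifluoroacetyl member's reaction energy less the cyclopropyl member's equals the energy of an exchange on paper, in which the trifluoroacetyl member's reaction runs forwards and the cyclopropyl member's backwards.

The shifts from the gas phase to the conductor-like model of toluene are +3.0 kcal/mol (the cyclopropyl member) and +5.3 kcal/mol (the trifluoroacetyl member); the difference was -8.0 kcal/mol and becomes -5.7 kcal/mol: a change of 2.3 kcal/mol.

For this class the count runs over 570 pairs, which draw on 377 reactions: by size, reaction energies shift by 3.7 kcal/mol in the median and differences change by 0.8 kcal/mol; eight in ten differences change by no more than 1.7 kcal/mol; ranking is possible in the gas phase for 447 pairs: in the conductor-like model of toluene the ranking comes out the same in 423, opposite in none, too close to call in 24; this pair is part of that count.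

Given a further pair from this class, estimate the difference in the conductor-like model of toluene by the one in the gas phase; eight times out of ten the two lie within 1.7 kcal/mol; the lower member stays the lower in 423 of 447 pairs that can be ranked; one reaction energy alone shifts by 3.7 kcal/mol in the median, at least double the 0.8 kcal/mol of a difference; the 1.7 kcal/mol reflects how the differences scatter, not how accurate the continuum model is.

For this pair the rule is off by 2.3 kcal/mol, a miss outside the 1.7 kcal/mol that covers eight pairs in ten; the ranking is the same both times: the trifluoroacetyl member lies lower in the gas phase and in the conductor-like model of toluene.

How often such an estimate holds was counted on some computed cases of the class; for further cases it may hold less often.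

On the same geometries the more reliable ωB97M-V/def2-TZVP gives gas-phase reaction energies of -60.7 kcal/mol for the cyclopropyl member and -65.8 kcal/mol for the trifluoroacetyl member.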